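What does the step `C[S@:5](=[O:2])[CH2:7]/[CH:1]=[CH:6]/C(F)(F)F>>C[S:5][O:2][C@H:6](C(F)(F)F)[CH:1]=[CH2:7]` make and break, how high is its barrier, and what does that say for a next step of its class?

The bond to be made is C6-O2 and the bond to be broken is C7-S5: C6-O2 forms between the sulfoxide oxygen and the alkene carbon that bears the trifluoromethyl group, and C7-S5 breaks between sulfur and the allylic methylene carbon. As drawn, from left to right, this step is a [2,3]-sigmatropic rearrangement of an allylic sulfoxide or selenoxide (the Mislow-Evans type).

The reactant `C[S@:5](=[O:2])[CH2:7]/[CH:1]=[CH:6]/C(F)(F)F` has a stereogenic sulfur, S5, which bears a methyl group, the oxygen O2 and the methylene carbon C7. C7 is joined to C1, and C1 is joined to C6 by a double bond, drawn trans. C6 carries a hydrogen and the trifluoromethyl group. Three bonds change their order as drawn. C1-C7 rises to a double bond. C6-C1 drops to a single bond. S5-O2 drops to a single bond. At the saddle point the five reacting atoms form a ring, running S5, O2, C6, C1, C7 and back to S5.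

The product `[CH2:7]=[CH:1][C@H:6]([O:2][S:5]C)C(F)(F)F` is a sulfenate ester. What is new in it is the link from O2 to C6 and a terminal vinyl group made of C1 and C7. S5 now bears the methyl group and O2, and the stereocentre has passed from S5 to C6, which holds O2, the trifluoromethyl group, a hydrogen and C1.

The geometries come from B3LYP-D3(BJ)/def2-SVP; the barriers, electronic energies in the gas phase, count from the reactant at its lowest located minimum. 13.1 kcal/mol at B3LYP-D3(BJ)/def2-SVP, 25.9 kcal/mol at ωB97M-V/def2-TZVP: this step's barrier moves by +12.8 kcal/mol between the two. Among the 114 steps of its class computed alike the median move is +12.1 kcal/mol; between +7.4 kcal/mol and +13.5 kcal/mol lie eight of ten: this step lies inside that span. A next step of this class computed alike: its barrier at B3LYP-D3(BJ)/def2-SVP plus the class's median, give or take 4.7 kcal/mol, is what to expect at ωB97M-V/def2-TZVP: it held in eight of ten or more of these steps. For this step too the sum came within the allowance: 25.2 kcal/mol, 0.7 kcal/mol from its barrier at ωB97M-V/def2-TZVP; without the median added the miss is 12.8 kcal/mol; this step is itself among the 114 steps counted.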